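Two oxygens frame the reacting atoms in `C/[C:2](=[CH:4]/[C:6](c1ccc(C(F)(F)F)cc1)=[O:8])[O:1][CH:7]=O>>C[C:2](/[CH:4]=[C:6](/c1ccc(C(F)(F)F)cc1)[O:8][CH:7]=O)=[O:1]`. C2 carries the methyl group and O1, C6 carries O8 and the aryl ring with its trifluoromethyl group, and C4 links the two carbons. The formyl carbon C7 is bonded to O1 on the left of the arrow and to O8 on the right. Across the arrow, O8-C7 forms and O1-C7 breaks. C2-O1 rises to a double bond, C6-C4 rises to a double bond, O8-C6 drops to a single bond, and C4-C2 drops to a single bond.

The step drawn here, read from left to right, is a 1,5-shift of an acyl group between the two oxygens of an enol ester of a 1,3-dicarbonyl compound.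

The forecaster reasoned that the geometry would help because the two oxygens were held close in the reactant. It expected a cost at the formyl carbon, which would have to pass through a partly pyramidalized arrangement. The conjugation of the enone would be disturbed as well. The forecaster judged the step neither trivial nor very costly. For the two ends, the forecaster reasoned that the aryl ring would pass from a ketone to the enol ester double bond, and that the methyl group would end on a ketone. It expected the ring to favour the new conjugation somewhat, so the product should be marginally more stable, essentially thermoneutral but slightly downhill.

For the energies, the level is ωB97M-V/def2-TZVP//B3LYP-D3(BJ)/def2-SVP in the gas phase and the energies are given in electronic energy, unless something else is named; a barrier is counted from the reactant at its lowest located minimum. The calculation arrives at an 11.7 kcal/mol barrier in electronic energy above the reactant at its lowest located minimum at ωB97M-V/def2-TZVP//B3LYP-D3(BJ)/def2-SVP in the gas phase. As to the height of the saddle point, the blind forecast of 29.0 kcal/mol for the barrier in electronic energy above the reactant at its lowest located minimum at ωB97M-V/def2-TZVP//B3LYP-D3(BJ)/def2-SVP in the gas phase lies 17.3 kcal/mol over the calculated value.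

Zero-point energy comes first, with an 11.4 kcal/mol barrier in electronic energy with zero-point energy above the reactant at its lowest located minimum at ωB97M-V/def2-TZVP//B3LYP-D3(BJ)/def2-SVP in the gas phase. Enthalpy comes next, with a 10.8 kcal/mol barrier in enthalpy above the reactant at its lowest located minimum at ωB97M-V/def2-TZVP//B3LYP-D3(BJ)/def2-SVP in the gas phase.

The free energy of activation is the difference in Gibbs free energy between the transition state and the reactant, the quantity that enters the rate of the step.

Here the calculation has a 13.0 kcal/mol barrier in free energy (harmonic, 1 atm) above the reactant at its lowest located minimum at ωB97M-V/def2-TZVP//B3LYP-D3(BJ)/def2-SVP in the gas phase. Going from electronic energy to free energy (harmonic, 1 atm) at B3LYP-D3(BJ)/def2-SVP in the gas phase raises the barrier, counted from the reactant at its lowest located minimum, by 1.3 kcal/mol. A change of standard state yields a 13.0 kcal/mol barrier in free energy (harmonic, 1 M) above the reactant at its lowest located minimum at ωB97M-V/def2-TZVP//B3LYP-D3(BJ)/def2-SVP in the gas phase. The treatment of the low modes then leads to a 12.4 kcal/mol barrier in free energy (low modes after Grimme, 1 atm) above the reactant at its lowest located minimum at ωB97M-V/def2-TZVP//B3LYP-D3(BJ)/def2-SVP in the gas phase. With both changes in place, the step has a 12.4 kcal/mol barrier in free energy (low modes after Grimme, 1 M) above the reactant at its lowest located minimum at ωB97M-V/def2-TZVP//B3LYP-D3(BJ)/def2-SVP in the gas phase.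

The end of the path offers a starting point of its own, and from it the count gives an 11.7 kcal/mol barrier in electronic energy above the minimum at the reactant end of the path at ωB97M-V/def2-TZVP//B3LYP-D3(BJ)/def2-SVP in the gas phase.

The step leads on to its product. The path shows a 0.5 kcal/mol reaction energy in electronic energy between the minima at the two ends of the path at ωB97M-V/def2-TZVP//B3LYP-D3(BJ)/def2-SVP in the gas phase. The same two ends show a 0.4 kcal/mol reaction energy in electronic energy between the minima at the two ends of the path at B3LYP-D3(BJ)/def2-SVP in the gas phase. The two molecules show a 0.5 kcal/mol reaction energy in electronic energy between the separate, relaxed molecules of the two sides at ωB97M-V/def2-TZVP//B3LYP-D3(BJ)/def2-SVP in the gas phase. The blind forecast of -1.0 kcal/mol for the reaction energy in electronic energy between the separate, relaxed molecules of the two sides at ωB97M-V/def2-TZVP//B3LYP-D3(BJ)/def2-SVP in the gas phase lies 1.5 kcal/mol under the calculated value and counts as a hit.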